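`C1CC1[C:2]#[N+:4][O-:6].C1COC([C:5]#[N:9])O1`

C2-N9 and O6-C5 are the two bonds I have to make in `C1CC1[C:2]#[N+:4][O-:6].C1COC([C:5]#[N:9])O1>>C1COC([c:5]2[o:6][n:4][c:2](C3CC3)[n:9]2)O1`. No bond is drawn as breaking. I read the left side. C2 carries the cyclopropyl group and stands in a triple bond to N4. N4 carries O6, with a formal positive charge on N4 and a formal negative charge on O6. Now the second molecule. C5 stands in a triple bond to N9, and C5 hangs on the dioxolane ring. O6 goes to C5. C2 goes to N9. The product has a new ring of five atoms, with the cyclopropyl group on C2 and the dioxolane ring on C5.

As drawn, from left to right, this step is a 1,3-dipolar cycloaddition of a nitrile oxide to a cyano group.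

I have three things to settle. How high is the saddle point? From which starting point do I count it? Does the height stay the same when I change the level and keep the structures?

I fix my terms: energies are given in electronic energy at ωB97M-V/def2-TZVP//B3LYP-D3(BJ)/def2-SVP in the gas phase and a barrier is counted from the separated molecules, unless something else is named. The first question gets its number now. The saddle point stands at a 10.4 kcal/mol barrier at ωB97M-V/def2-TZVP//B3LYP-D3(BJ)/def2-SVP in the gas phase, in electronic energy, above the separated molecules.

That is one answer. The two partners also meet in a complex, a minimum at the reactant end of the path. I can count from there. Counted that way, this saddle point stands at an 18.3 kcal/mol barrier at ωB97M-V/def2-TZVP//B3LYP-D3(BJ)/def2-SVP in the gas phase, in electronic energy, above the complex of the two partners.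

Now I look at the gap between these two zeros at the level of the geometry itself. Counted from the complex of the two partners the barrier in electronic energy at B3LYP-D3(BJ)/def2-SVP in the gas phase is 9.6 kcal/mol higher than counted from the separated molecules. One caution: in a basis of this size each partner borrows the other's basis functions once the two are close, which lowers the complex and the transition state by a few kcal/mol against the separated molecules (basis-set superposition).

I turn to the third question. The structures stay fixed. Only the energy method changes. Keeping the structures of the saddle point and of the minima on both sides as B3LYP-D3(BJ)/def2-SVP gave them, the barrier in electronic energy above the separated molecules in the gas phase is 7.5 kcal/mol at B3LYP-D3(BJ)/def2-SVP, 13.5 kcal/mol at M06-2X/def2-TZVP, 12.4 kcal/mol at ωB97X-D/6-311+G(d,p), 14.0 kcal/mol at ωB97X-D/def2-TZVP and 10.4 kcal/mol at ωB97M-V/def2-TZVP.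

I take the shifts from the geometry's own level one by one. From B3LYP-D3(BJ)/def2-SVP to M06-2X/def2-TZVP//B3LYP-D3(BJ)/def2-SVP the barrier, counted from the separated molecules, rises by 6.0 kcal/mol; both barriers are in electronic energy in the gas phase. Next on my list: from B3LYP-D3(BJ)/def2-SVP to ωB97X-D/6-311+G(d,p)//B3LYP-D3(BJ)/def2-SVP the barrier, counted from the separated molecules, rises by 4.9 kcal/mol; both barriers are in electronic energy in the gas phase. And the third: from B3LYP-D3(BJ)/def2-SVP to ωB97X-D/def2-TZVP//B3LYP-D3(BJ)/def2-SVP the barrier, counted from the separated molecules, rises by 6.5 kcal/mol; both barriers are in electronic energy in the gas phase.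

Last, I ask where the step leads. The path shows a reaction energy of -50.4 kcal/mol at B3LYP-D3(BJ)/def2-SVP in the gas phase, in electronic energy, between the minima at the two ends of the path. The step ends with a reaction energy of -55.5 kcal/mol at ωB97M-V/def2-TZVP//B3LYP-D3(BJ)/def2-SVP in the gas phase, in electronic energy, between the minima at the two ends of the path.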